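The ethyl member is drawn as `FC(F)[CH2:4][OH:5].CC[N:3]=[C:1](C)C>>FC(F)[CH:4]=[O:5].CC[NH:3][CH:1](C)C`, and the 3-chlorophenyl member as `FC(F)[CH2:4][OH:5].C[C:1](C)=[N:3]c1cccc(Cl)c1>>FC(F)[CH:4]=[O:5].C[CH:1](C)[NH:3]c1cccc(Cl)c1`. The two reactions drawn here belong to one class: read from left to right, each is an uncatalysed transfer of two hydrogens from an alcohol to an imine.

The single change between the two structures is the group on N3: an ethyl group in the ethyl member, a 3-chlorophenyl group in the 3-chlorophenyl member. The alcohol is the same in both reactions. It has two carbons: C4 holds O5, which carries H5, and C4 also holds H4 and is joined to a carbon bearing two fluorines. The imine partner has a double bond between C1 and N3, and C1 carries two methyl groups.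

The same bonds change in both members. The new bonds are H4-C1 and H5-N3. The bonds that break are H4-C4 and O5-H5. C4-O5 rises to a double bond, and C1-N3 drops to a single bond. H4 passes from carbon to carbon, and H5 from oxygen to nitrogen.

The changed group stands directly on N3, one of the reacting atoms, and stays bonded there throughout. In the ethyl member, a methylene carbon links N3 to a terminal methyl group. In the 3-chlorophenyl member, a carbon of the benzene ring is bonded to N3, and the chlorine stands meta to that carbon, further off from the reacting atoms.

Both members give the same aldehyde, with C4 double-bonded to O5 and joined to the carbon bearing two fluorines. The other product is a secondary amine: N3 holds the former H5, the changed group and C1, and C1 holds the former H4 and the two methyl groups, which makes an isopropyl group.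

A barrier means, for both members, the height above the separated molecules; the barriers are given in electronic energy, in the gas phase; the geometries come from B3LYP-D3(BJ)/def2-SVP for both levels; at 1.0 kcal/mol or less a gap counts as too close to call. At M06-2X/def2-TZVP the calculation gives 25.9 kcal/mol for the ethyl member and 30.0 kcal/mol for the 3-chlorophenyl member; the gap is 4.1 kcal/mol, and the lower barrier is the ethyl member's. The ethyl member's barrier stands at 25.0 kcal/mol and the 3-chlorophenyl member's at 28.9 kcal/mol at ωB97M-V/def2-TZVP: the ethyl member has the lower barrier, by 3.9 kcal/mol. The barriers move by -0.9 kcal/mol for the ethyl member and by -1.1 kcal/mol for the 3-chlorophenyl member between M06-2X/def2-TZVP and ωB97M-V/def2-TZVP; the 3-chlorophenyl member's barrier less the ethyl member's makes a gap of +4.1 kcal/mol before the change and of +3.9 kcal/mol after, a move of 0.2 kcal/mol. For the 192 pairs counted in this class, which 189 reactions make up, barriers move by 0.3 kcal/mol in the median, gaps by 0.2 kcal/mol, each taken without its sign; in eight of ten pairs the gap moves by 0.4 kcal/mol at most; of the 100 pairs whose gap is called at M06-2X/def2-TZVP, the order at ωB97M-V/def2-TZVP is the same in 92, the reverse in none and too close to call in 8; this pair is one of those counted. As for a further pair of this class, take the gap at M06-2X/def2-TZVP as the estimate of the gap at ωB97M-V/def2-TZVP, usually to within 0.4 kcal/mol; the barriers themselves move somewhat further: 0.3 kcal/mol in the median against 0.2 kcal/mol, less than twice as far; how true either level is lies outside these numbers. Here the gap moves by 0.2 kcal/mol, which is within the allowance of 0.4 kcal/mol; and the order stands: the lower barrier is the ethyl member's at M06-2X/def2-TZVP and at ωB97M-V/def2-TZVP.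

How often such an estimate holds was counted on some computed cases of the class; for further cases it may hold less often.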